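`N#Cc1cccc([C:5]2=[CH:8][C@@H:6]([B:1]3OCCO3)[CH:7]=[CH:4]2)c1`

B1-C7 has to form and B1-C6 has to break in `N#Cc1cccc([C:5]2=[CH:8][C@@H:6]([B:1]3OCCO3)[CH:7]=[CH:4]2)c1>>N#Cc1cccc([C:5]2=[CH:4][C@H:7]([B:1]3OCCO3)[CH:6]=[CH:8]2)c1`. The step drawn here, read from left to right, is a [1,5]-sigmatropic shift of a boryl group around a cyclopentadiene ring. The two sides of this step are mirror images of one molecule, which a drawing without stereo marks does not show: the step is degenerate. In the reactant, C4, C5, C6, C7 and C8 make up the five-membered carbon ring, drawn with double bonds at C5-C8 and C7-C4. C6 is its saturated carbon and bears one hydrogen and the boron atom B1. Beyond C6, B1 is bonded to two oxygen atoms, and a two-carbon bridge links those oxygens, closing a second five-membered ring around boron. C7 is a direct ring neighbour of C6, and it bears one hydrogen, as do C4 and C8. C5 bears no hydrogen; its substituent is a phenyl ring with a cyano group meta to the bond to C5. C4 stands between C5 and C7, and C8 stands between C5 and C6. C6-C8 rises to a double bond, C4-C5 rises to a double bond, C7-C4 drops to a single bond and C5-C8 drops to a single bond. In the product, C7 is the saturated ring carbon, bearing hydrogen and B1, and C6 bears hydrogen alone. Barriers from the reactant at its lowest located minimum, in electronic energy, in the gas phase, on geometries optimised at B3LYP-D3(BJ)/def2-SVP. Between B3LYP-D3(BJ)/def2-SVP and ωB97M-V/def2-TZVP this step's barrier moves by +0.1 kcal/mol: from 13.3 kcal/mol to 13.4 kcal/mol. The moves of 92 steps computed alike in its class have the median -0.7 kcal/mol; the middle eight tenths reach from -2.2 kcal/mol to +0.2 kcal/mol: this step lies inside that span. A median move of -0.7 kcal/mol is less than the scatter around it: the allowance counts for more than the median; for a next step computed alike expect the barrier at ωB97M-V/def2-TZVP within 1.5 kcal/mol of its barrier at B3LYP-D3(BJ)/def2-SVP plus the class's median: eight of ten or more of the counted steps lay inside. Taken as it is, this step's barrier at B3LYP-D3(BJ)/def2-SVP misses the one at ωB97M-V/def2-TZVP by 0.1 kcal/mol; the class's median added gives a sum of 12.6 kcal/mol, 0.8 kcal/mol away: within the allowance; for this one step adding the median widens the miss. This step does not belong to the 92 steps counted.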